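Consider `C[CH:6]([C:14]#N)[C:9](N)=[O:5]>>C/[CH:6]=[C:9](/N)[O:5][C:14]#N`, the first reaction, beside `O[c:13]1[n:2][c:1]([NH2:12])[nH][cH:7]1>>O[C+:13]1[N-:2][C+:1]([NH-:12])N[CH2:7]1`, the second reaction. How close together do the barrier for the migration of a cyano group from carbon to oxygen in an amide and the barrier for the migration of a hydrogen from an amino nitrogen to a ring carbon of an imidazole lie, in electronic energy and in free energy alike?

The reactant of the first reaction, `C[CH:6]([C:14]#N)[C:9](N)=[O:5]`, is a primary amide with a cyano group on the carbon next to the carbonyl group. That carbon, C6, bears a methyl group, a hydrogen and the cyano group, whose carbon is C14. Its neighbour C9 is the carbonyl carbon: it holds the amino group and, by a double bond, the oxygen O5. Along the drawn bonds, C6 and O5 are linked through C9. In this step C14-O5 forms and C6-C14 breaks, so the cyano group leaves carbon and settles on oxygen. C6-C9 rises to a double bond and C9-O5 drops to a single bond. The reacting atoms C6, C14, O5 and C9 make up a ring of four atoms at the transition state. The product, `C/[CH:6]=[C:9](/N)[O:5][C:14]#N`, is a cyanate ester of an enol: a carbon-carbon double bond carries the methyl group at one end and, at the other, the amino group and the oxygen that now holds the cyano group. The carbonyl group of the amide is gone. Hydrogens sit on the methyl group, on C6 and on the amino group at both ends of the step, and none of their bonds changes.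

The reactant of the second reaction, `[NH2:12][c:1]1[n:2][c:13](O)[cH:7][nH]1`, is an imidazole: a five-membered ring with two nitrogen atoms, bearing an amino group and a hydroxyl group. Within the ring, C1 carries the amino nitrogen N12 and stands between N2 and the ring nitrogen that bears a hydrogen. C13 carries the hydroxyl group and stands between N2 and C7, and C7 holds one hydrogen of its own. One of the two hydrogens on N12 is H12. In this step N12-H12 breaks and C7-H12 forms, so H12 passes from the amino group outside the ring to a ring carbon. Along the drawn bonds, the way from N12 to C7 runs through C1 and the ring nitrogen that bears a hydrogen. The product, `[NH-:12][C+:1]1[N-:2][C+:13](O)[CH2:7]N1`, is drawn with formal charges: C13 and C1 are positive, N2 and N12 negative, and every ring bond is drawn single. C7 now carries two hydrogens and N12 carries one. The hydroxyl group stays on C13, and the ring stays closed.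

Read side by side, the two drawings have features in common. In each, one group moves from one atom of the molecule to another, with one bond that forms to receive it and one that breaks to release it. Each reactant bears an amino group, and each product is neutral overall. The differences are plain as well. The moving group is a cyano group in the first reaction and a hydrogen in the second. The first reaction is built on an open chain and the second on a ring. The first product is drawn with no formal charges and the second with four.

The comparison here takes up one point on which the cyano migration and the hydrogen migration part, among others visible in the drawings: one or more of the bonds that form or break in the second reaction end at a hydrogen atom, in the first reaction none does; both start from one molecule and end as one; the two are paired because their electronic barriers lie within 5.0 kcal/mol, their heavy atoms within three, they share no molecule and are not of one class.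

The level is ωB97M-V/def2-TZVP on geometries from B3LYP-D3(BJ)/def2-SVP in the gas phase throughout; each barrier is counted from the minimum at the reactant end of the path. A frequency calculation at B3LYP-D3(BJ)/def2-SVP gives the zero-point and thermal terms; the temperature is 298.15 K.

For the first reaction, in kcal/mol: 88.7 in electronic energy, 87.2 with zero-point energy, 86.8 as an enthalpy, 88.1 as a free energy (harmonic, 1 atm), 87.7 as a free energy (low modes after Grimme, 1 M).

For the second reaction, in kcal/mol: 89.7 in electronic energy, 87.1 with zero-point energy, 86.3 as an enthalpy, 87.6 as a free energy (harmonic, 1 atm), 87.6 as a free energy (low modes after Grimme, 1 M).

Moving the standard state from 1 atm to 1 M leaves both free-energy barriers as they are: in each reaction one species goes in and one saddle point comes out. Apart from the standard state, the last step moves the first reaction's barrier by -0.4 and the second's by 0.0 kcal/mol: the low modes' treatment after Grimme.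

In electronic energy and in free energy (low modes after Grimme, 1 M) alike the two barriers lie within 1.0 kcal/mol of each other. Zero-point energy changes the first reaction's barrier less the second's by +1.1, the step to enthalpy by +0.4, the step to free energy by 0.0 and the last step by -0.4 kcal/mol: +1.1 kcal/mol in all, from -1.0 kcal/mol in electronic energy to +0.1 kcal/mol in free energy (low modes after Grimme, 1 M); a plus raises the first reaction's barrier against the second's. No other step moves the gap as far as zero-point energy does; among pairs of this kind (a hydrogen at the changing bonds in one reaction alone; both from one molecule to one) chosen as this one is, computed alike, in which one step leads at all, it is that step in 74 of every 100. Zero-point energy shifts the second reaction's barrier by -2.6 and the first reaction's by -1.5 kcal/mol; the lower of the two steps is the second reaction's.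

In the second reaction as drawn, N12-H12 is a bond of the amino group on C1, outside the ring. Counted off the drawings, the first reaction has six bonds to hydrogen at its start and the second five. Above 2,500 cm-1 the first reaction has six modes in the reactant and six at the saddle point, the second five and four; in both the first count equals the number of bonds to hydrogen atoms; the second reaction has one such mode fewer at its saddle point and one bond to hydrogen that breaks, N12-H12; the first reaction has none fewer and none that breaks. The modes above 2,500 cm-1 move the first reaction's barrier by -0.1 and the second's by -5.6 kcal/mol: the second reaction's part is the lower; all other modes together move the first's by -1.4 and the second's by +3.0 kcal/mol. The zero-point step is the lower where a hydrogen is among the atoms whose bonds form or break, as in 79 of 100 pairs of this kind; here every pair of the kind is counted, whichever step leads, and only the two zero-point steps are compared. Stretches of bonds to hydrogen make up the modes above 2,500 cm-1; the second reaction's saddle point has one such stretch fewer than the reactant, that of the bond to hydrogen that breaks, and that stretch's zero-point energy comes off the barrier; the modes above 2,500 cm-1 put 5.5 kcal/mol between the two zero-point steps, and all other modes together close 4.4 kcal/mol of that gap again.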